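Start with what sits around the triple bond in `CC(=O)C(C)(C)[C:6]#[CH:7]`. C7 carries one hydrogen and nothing else. C6 carries a carbon with two methyl groups and an acetyl group on it, and that carbon has no hydrogen of its own. The other molecule, `C[S:5][OH:1]`, has a methyl group and O1 on S5, and H1 on O1. One small molecule brings sulfur and a hydrogen to the two ends of a triple bond, and those two ends carry different neighbours.

There are two ways to put these together. Sulfur can go to the end with the hydrogen: `CC(=O)C(C)(C)[C:6]#[CH:7].C[S:5][OH:1]>>CC(=O)C(C)(C)/[CH:6]=[CH:7]/[S@@:5](C)=[O:1]`. Here C7-S5 forms, C6-H1 forms and O1-H1 breaks, giving `CC(=O)C(C)(C)/C=C/[S@@](C)=O`. Or sulfur can go to the end next to the carbon with the two methyl groups: `CC(=O)C(C)(C)[C:6]#[CH:7].C[S:5][OH:1]>>CC(=O)C(C)(C)[C:6](=[CH2:7])[S@@:5](C)=[O:1]`. Here C6-S5 forms, C7-H1 forms and O1-H1 breaks, giving `[CH2:7]=[C:6]([S@@:5](C)=[O:1])C(C)(C)C(C)=O`. In both drawings the bond between C6 and C7 starts triple and ends double, the bond between S5 and O1 starts single and ends double, and the methyl group and O1 stay on S5. Each path is named for the carbon that takes sulfur.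

How far have the new bonds come at each transition state? How high is each barrier, and which path has the lower one? And what sets the two transition states apart?

Charges are IAO charges and bond orders are Wiberg bond orders in the IAO basis, at B3LYP-D3(BJ)/def2-SVP. Take sulfur going to C7 and H1 going to C6: C7-S5 has covered 48% of the way to its product bond order at the transition state of the sulfur at less substituted carbon path, and C6-H1 has covered 35% of the way to its product bond order. Then the old bond to hydrogen, set against the new one: O1-H1 and C6-H1 are about equally far along at the transition state of the sulfur at less substituted carbon path. Now the other way round, with sulfur going to C6 and H1 going to C7: C6-S5 has covered 46% of the way to its product bond order at the transition state of the sulfur at more substituted carbon path, and C7-H1 has covered 36% of the way to its product bond order. For the same pair of bonds on this path, at the transition state of the sulfur at more substituted carbon path, O1-H1 and C7-H1 are about equally far along. Where do the transition states stand along the way? The transition state is early in both paths. Side by side, the two paths are about the same in the share of its change in bond order that O1-H1 has made, the charge on O1 and the charge on H1, all at the transition state.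

Now the heights. Unless the sentence names something else, read every energy as electronic energy at ωB97M-V/def2-TZVP on geometries from B3LYP-D3(BJ)/def2-SVP in the gas phase and every barrier as measured from the separated molecules. In the calculation, from the sulfur at less substituted carbon path to the sulfur at more substituted carbon path the barrier in electronic energy above the separated molecules at ωB97M-V/def2-TZVP//B3LYP-D3(BJ)/def2-SVP in the gas phase goes down by 2.9 kcal/mol, from 14.3 kcal/mol to 11.4 kcal/mol. The sulfur at more substituted carbon path is favoured over the sulfur at less substituted carbon path, of the paths computed. At the end of each path stand the products, and the reaction energy in electronic energy between the separate, relaxed molecules of the two sides at ωB97M-V/def2-TZVP//B3LYP-D3(BJ)/def2-SVP in the gas phase on the sulfur at less substituted carbon path, -30.6 kcal/mol, and that on the sulfur at more substituted carbon path, -31.1 kcal/mol, are about the same.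

What differs at the transition states themselves? The two alkyne carbons are the atoms to look at. The optimised structure with sulfur going to C7 carries -0.18 e on C6 at the transition state of the sulfur at less substituted carbon path and -0.23 e on C7. The one with sulfur going to C6 carries -0.36 e on C7 at the transition state of the sulfur at more substituted carbon path and -0.04 e on C6. On sulfur itself, the charge on S5 at the transition state of the sulfur at less substituted carbon path, 0.65 e, is more positive than that at the transition state of the sulfur at more substituted carbon path, 0.62 e. The barriers also come as a second pair: the barrier in electronic energy above the separated molecules at B3LYP-D3(BJ)/def2-SVP in the gas phase on the sulfur at less substituted carbon path, 8.8 kcal/mol, is higher than that on the sulfur at more substituted carbon path, 4.8 kcal/mol.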